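Question: which bonds change in the step below, and what does the calculation give for its barrier?

The step as drawn, `C[n:9]1[n:1][c:6](-c2c(F)c(F)c(F)c(F)c2F)[o:8][c:2]1=O>>C[N-:9][N+:1]#[C:6]c1c(F)c(F)c(F)c(F)c1F.O=[C:2]=[O:8]`, starts from a ring with a methyl group on N9 and a pentafluorophenyl group on C6. As drawn, from left to right, this step is a loss of carbon dioxide from a 1,3,4-oxadiazol-2(3H)-one to a nitrile imine.

The reactant is a five-membered ring in which N9 is bonded to N1 and C2, N1 is doubly bonded to C6, and O8 bridges C6 and C2. Outside the ring, C2 carries a carbonyl oxygen, and the neighbours of C2 are two oxygens and one nitrogen. N1 bears no substituent beyond its two ring neighbours. The aryl ring on C6 has fluorine at all five of its free positions, two of them on the carbons flanking the bond to C6.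

Two bonds break in the step: C6-O8 and N9-C2. No new bond forms between labelled atoms. The ring opens at two places and gives two molecules. In the small one, carbon dioxide, C2-O8 rises to a double bond. In the large one, C6-N1 is drawn as a triple bond, and the open chain runs from the methyl group through N9 and N1 to C6 and the aryl ring. That chain has a formal negative charge on N9 and a formal positive charge on N1, whereas the reactant is drawn with no formal charges.

Each barrier stands above the reactant at its lowest located minimum; nothing was optimised in a solvent model: the gas-phase geometries are kept, and the energy in such a model is computed on them as they are; every barrier here is an electronic energy at B3LYP-D3(BJ)/def2-SVP. In the gas phase this step's barrier is 52.8 kcal/mol; in a conductor-like polarizable continuum model of toluene it is 51.4 kcal/mol; the shift with the change of medium is -1.4 kcal/mol. With 111 steps of this class counted, eight of ten shifts lie from -2.8 kcal/mol to -1.4 kcal/mol, around a median of -2.1 kcal/mol; this step is one of the counted; it lies at the upper edge of that span. As for a further step of this class, the class's rule gives that step's barrier in the conductor-like model of toluene as the one in the gas phase less 2.1 kcal/mol; the margin that goes with the estimate is 0.7 kcal/mol, the span's greatest distance from the median; the margin is as wide as the shift scatters in the class and says nothing of a model's accuracy. Worked through for this step, 52.8 kcal/mol less 2.1 kcal/mol equals 50.7 kcal/mol; computed in the conductor-like model of toluene, the barrier is 51.4 kcal/mol, and that leaves 0.7 kcal/mol, inside the margin; without the 2.1 kcal/mol of the rule the gap is 1.4 kcal/mol.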